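Start with what hangs on the reacting atoms in `C1CC1[N+:5](=[CH2:7])[O-:2].FC(F)C[C:3]#[CH:6]>>FC(F)C[C:3]1=[CH:6][O:2][N:5](C2CC2)[CH2:7]1`. The left-hand molecule is a nitrone. Its nitrogen N5 is formally positive and carries a cyclopropyl group, the formally negative oxygen O2, and a double bond to C7, a methylene carbon with two hydrogens and no other substituent. The partner is a terminal alkyne. Its end carbon C6 bears a hydrogen, and the inner carbon C3 bears a methylene group that leads on to a difluoromethyl group, which places the two fluorines on the carbon next but one to C3. The reaction joins the two molecules at both ends of the nitrone unit. The methylene carbon C7 attacks the substituted alkyne carbon, and the new bond C7-C3 forms. The oxygen O2 attaches to the end carbon, and the new bond O2-C6 forms. C7-N5 drops to a single bond, and the triple bond C3-C6 becomes a double bond. The new ring has five atoms. In it, N5 and O2 carry no formal charge, and C7 is a saturated methylene between N5 and C3.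

A card (a summary in numbers, counted over reactions of one class) of this reaction's class rests on 39 reactions that we have computed ourselves; each is, as drawn, a 1,3-dipolar cycloaddition of a nitrone to an alkyne; they all pair a nitrone with a terminal alkyne; of each the card counts the path that bonds the substituted carbon of the alkyne to the carbon end of the dipole. The setting: electronic energy, ωB97M-V/def2-TZVP//B3LYP-D3(BJ)/def2-SVP, the gas phase; a barrier is measured from the separated molecules. 11.8 kcal/mol is the card's median barrier, and 9.1 kcal/mol to 13.7 kcal/mol holds eight of ten of its barriers. Estimating each member by the median of all the others gives a mean absolute error of 1.8 kcal/mol, and 62% of the members come out within two kcal/mol. Estimated from the other members alone, this reaction's barrier is 11.6 kcal/mol. The calculation on this reaction itself puts the barrier at 13.8 kcal/mol. Against the card's middle eight tenths this barrier lies at the span's upper edge, within 0.1 kcal/mol of that end. By 2.2 kcal/mol the estimate is too low: a miss about as large as the card's mean error, 1.8 kcal/mol. At the saddle point, C7-C3 measures 2.16 Å to 2.26 Å in eight of ten of the card's reactions, 2.23 Å by the card's estimate and 2.14 Å in the calculation; O2-C6 measures 1.98 Å to 2.12 Å in eight of ten of the card's reactions, 2.07 Å by the card's estimate and 2.11 Å in the calculation.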